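Two bonds have to be made in `C/[CH:8]=[N+:2](/C)[O-:6].NC(=O)[CH:4]=[CH2:1]>>C[C@@H:8]1[N:2](C)[O:6][CH2:1][C@H:4]1C(N)=O`: C8-C4 and O6-C1. No bond breaks as drawn: C8-N2 and C4-C1, the two reacting double bonds, each drop to a single bond. The reactant `C/[CH:8]=[N+:2](/C)[O-:6]` is a nitrone. Its three reacting atoms form the chain C8, N2, O6: C8 carries a methyl group and one hydrogen, N2 carries a second methyl group and the formal positive charge, and O6 is a terminal oxygen with the formal negative charge. The partner `NC(=O)[CH:4]=[CH2:1]` is acrylamide, and it brings a two-carbon unit: C1 is the methylene end of the double bond, and C4 is the carbon that carries the primary amide group. The two ends of the chain, C8 and O6, have to meet the two ends of C4-C1. The drawn product `C[C@@H:8]1[N:2](C)[O:6][CH2:1][C@H:4]1C(N)=O` settles the pairing: C8 is joined to the amide-bearing C4, and O6 is joined to the methylene carbon C1. N2 stands between C8 and O6 with its methyl group still on it, so the atoms C8, N2, O6, C1 and C4 close a five-membered ring with oxygen bonded to nitrogen. The formal charges are gone in the product: N2 and O6 are both neutral as drawn. N2-O6 is drawn as a single bond on both sides of the arrow. C8 and C4 are neighbouring ring atoms, each with one hydrogen, the methyl group on C8 and the amide group on C4, and the product is drawn with a defined configuration at both. The two reactants combine with no atom lost. The step passes through a saddle point whose shape is endo, with the amide carbonyl group s-cis to the C4-C1 double bond, and at that saddle point the reacting atoms form a ring of five atoms. How high does that saddle point stand? No structure was relaxed in a solvent: each number there rests on single points at the gas-phase geometries and is set against the gas phase; energies are electronic, at B3LYP-D3(BJ)/def2-SVP, the barrier counted from the complex of the two partners; 0.5 kcal/mol or less counts as about the same. The calculation gives a barrier of 12.6 kcal/mol in the gas phase. Acetonitrile raises the barrier by 1.8 kcal/mol in the conductor-like model and raises it by 1.4 kcal/mol in SMD. Toluene raises the barrier by 1.0 kcal/mol in the conductor-like model and raises it by 0.9 kcal/mol in SMD. Acetonitrile leaves the barrier 0.8 kcal/mol above where toluene leaves it, both in the conductor-like model. By charge is meant the IAO charge. The labelled atoms are C8, N2 and O6 of the nitrone and C4 and C1 of acrylamide; at them C8-C4 and O6-C1 form, C8-N2 and C4-C1 drop to single bonds, and N2-O6 is drawn single on both sides. At the transition state the labelled atoms bear 0.29 e less charge, signs aside, than at the reactant end of the path. Take 100 steps computed alike whose labelled atoms bear over 0.10 e less charge, signs aside, at the transition state: acetonitrile in the conductor-like model lowers the barrier in 31 of them, leaves it about the same in 38 and raises it in 31; this step is among the 31 with the higher barrier; in SMD acetonitrile raises this step's barrier.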